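Start with the drawing, the one thing here that asks for no trust. One partner, `CC[C:2]#[N+:7][CH2-:9]`, has an ethyl group on C2. C2 is triple-bonded to N7, which bears a positive formal charge, and N7 is bonded to C9, a methylene end with a negative formal charge. The other partner, `O=C1OC[CH:4]=[CH:5]1`, is a five-membered ring that holds an ester group. Its double bond joins C4 and C5: C5 stands next to the carbonyl carbon, and C4 stands next to the ring methylene that bears the ring oxygen.

What has to be decided? C2 and C9 must each find a partner among C4 and C5, and that can happen in two ways. Path 1 is `CC[C:2]#[N+:7][CH2-:9].O=C1OC[CH:4]=[CH:5]1>>CC[C:2]1=[N:7][CH2:9][C@H:4]2COC(=O)[C@@H:5]12`, in which C2-C5 and C9-C4 form. Path 2 is `CC[C:2]#[N+:7][CH2-:9].O=C1OC[CH:4]=[CH:5]1>>CC[C:2]1=[N:7][CH2:9][C@H:5]2C(=O)OC[C@@H:4]12`, in which C2-C4 and C9-C5 form. On both, C5-C4 drops to a single bond and C2-N7 drops to a double bond. The products differ in where the carbonyl carbon ends up: its neighbour C5 is bonded to C2 on path 1 and to C9 on path 2.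

Which pairing should need the smaller barrier? The forecaster reasoned that the filled orbital of the ylide and the empty orbital of the lactone would be the decisive pair. The forecaster reasoned that the largest lobe of the filled orbital would sit on C9, which is probably mistaken: in a simple nitrile ylide it is usually placed on the nitrile carbon, here C2. The largest lobe of the empty orbital was expected on C4. The forecaster argued that large lobe should meet large lobe and that C9 should therefore pair with C4 and C2 with C5. Path 2 was expected to work against the charge distribution of both partners. The forecaster expected that path 1 would have the lower barrier.

Unless something else is named, an energy here is an electronic energy at ωB97M-V/def2-TZVP on geometries from B3LYP-D3(BJ)/def2-SVP in the gas phase and a barrier is counted from the separated molecules. The blind forecast that path 1 would have the lower barrier does not hold: the barrier in electronic energy above the separated molecules at ωB97M-V/def2-TZVP//B3LYP-D3(BJ)/def2-SVP in the gas phase on path 1, 0.5 kcal/mol, and that on path 2, 0.6 kcal/mol, are about the same.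

Barriers alone say nothing of structure, so what do the two saddle points look like? How far apart do the reacting atoms stand? In the optimised structures, C2-C5 at the transition state of path 1, 2.45 Å, is shorter than C9-C4, 2.53 Å, while C9-C5 at the transition state of path 2, 2.62 Å, is longer than C2-C4, 2.34 Å.

Two terms need fixing before going on: by bond order is meant the Wiberg bond order in the IAO basis, by charge the IAO charge, at B3LYP-D3(BJ)/def2-SVP. Where along the reaction do these structures stand? The transition state is early in both paths.

Back to the energies: does the gap between the two barriers mean anything? The barrier in electronic energy above the separated molecules at ωB97M-V/def2-TZVP//B3LYP-D3(BJ)/def2-SVP in the gas phase of path 2 and that of path 1 lie 0.1 kcal/mol apart, which counts as about the same, and path 1 and path 2 lie too close to name a winner.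

Do the two transition states differ in charge, then? At the carbon bearing the ethyl group, the charge on C2 at the transition state of path 1, 0.10 e, is more positive than that at the transition state of path 2, 0.05 e. At the methylene end, the charge on C9 at the transition state of path 2, -0.23 e, is more positive than that at the transition state of path 1, -0.29 e. On the ring side, the two carbons of the former double bond carry -0.24 e on C5 at the transition state of path 1 and -0.17 e on C4. Path 2 has -0.26 e on C5 at the transition state of path 2 and -0.14 e on C4.

What about the products themselves, with their different placing of the carbonyl carbon? The reaction energy in electronic energy between the separate, relaxed molecules of the two sides at ωB97M-V/def2-TZVP//B3LYP-D3(BJ)/def2-SVP in the gas phase on path 1, -76.3 kcal/mol, and that on path 2, -76.2 kcal/mol, are about the same.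

One question remains: does the comparison of barriers depend on the method? The barrier in electronic energy above the separated molecules at B3LYP-D3(BJ)/def2-SVP in the gas phase on path 1, -3.1 kcal/mol, and that on path 2, -2.6 kcal/mol, are about the same.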